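`CC/[N:4]=[N+:6](\C)[N-:9]C(C)=O.Br[C:3]#[CH:7]>>CC[N:4]1[N:6](C)[N:9](C(C)=O)[CH:7]=[C:3]1Br`

`CC(=O)[N-:9]/[N+:6](C)=[N:4]/C(F)(F)F.Br[C:3]#[CH:7]>>CC(=O)[N:9]1[N:6](C)[N:4](C(F)(F)F)[C:3](Br)=[CH:7]1`

One class holds both reactions shown: taken from left to right as drawn, either one is a 1,3-dipolar cycloaddition of an azimine to an alkyne.

Both reactions take the same alkyne, with bromine on C3 and hydrogen on C7, and the same three-nitrogen chain, with N4, N6 and N9 in a row. In that chain N6 carries a methyl group and a formal plus charge, N9 carries an acetyl group and a formal minus charge, and N4 is double-bonded to N6. That is the left-hand side: two separate molecules. The right-hand side is one neutral molecule with a ring of five atoms: N4, N6, N9, C7 and C3. Two bonds form, N4-C3 and N9-C7, and these are what the right-hand side has that the left-hand side has not. No link between two atoms is lost. N4-N6 drops to a single bond, C3-C7 drops from a triple to a double bond, and the formal charges on N6 and N9 are gone. The one group that is changed sits on N4: the ethyl member has an ethyl group there, the trifluoromethyl member a trifluoromethyl group. N4 is itself an atom whose bonds change. On the left-hand side the group stands on the end of the chain, and on the right-hand side on the ring nitrogen between N6 and C3.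

Structures are not part of the comparison: reactants and products are those of B3LYP-D3(BJ)/def2-SVP, and so are the harmonic frequencies; a difference of 1.0 kcal/mol or less is too close to call; above that, the lower reaction energy is the more negative or less positive one; a reaction energy is, for both members, the difference between the separate, relaxed molecules of the two sides, left-hand side subtracted from right-hand side; what is compared throughout is the reaction energy at B3LYP-D3(BJ)/def2-SVP in the gas phase; a molecule's zero-point-corrected energy takes in, beside the electronic energy, the energy that its harmonic vibrations keep at absolute zero.

In electronic energy the reaction energy of the ethyl member is -72.1 kcal/mol and that of the trifluoromethyl member -69.5 kcal/mol, so that the ethyl member lies 2.6 kcal/mol lower.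

The ethyl member has a reaction energy of -68.1 kcal/mol in the zero-point-corrected energy, the trifluoromethyl member one of -65.8 kcal/mol: a difference of 2.3 kcal/mol, and the ethyl member lies lower.

The difference, the trifluoromethyl member's reaction energy less the ethyl member's, is itself a reaction energy: that of a formal exchange, the trifluoromethyl member's reaction run forwards and the ethyl member's run backwards.

The ethyl member's reaction energy shifts by +4.0 kcal/mol between electronic energy and the zero-point-corrected energy; the trifluoromethyl member's shifts by +3.7 kcal/mol; the difference was +2.6 kcal/mol and becomes +2.3 kcal/mol: a change of 0.3 kcal/mol.

In this class, where 590 pairs of 390 reactions are counted, a reaction energy shifts by 4.0 kcal/mol in the median, a difference by 0.2 kcal/mol (sizes only); eight in ten differences change by 0.4 kcal/mol at most; a lower member is named in electronic energy in 463 pairs; in the zero-point-corrected energy that member stays lower in 447, gives way in none, and the call is too close in 16; this pair is one of the pairs counted for the class.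

If a further pair from the class is to be judged, the difference in the zero-point-corrected energy can be put equal to the one in electronic energy, a rule that is off by 0.4 kcal/mol or less eight times out of ten; the lower member stays the lower in 447 of 463 pairs that can be ranked; one reaction energy alone shifts by 4.0 kcal/mol in the median, at least double the 0.2 kcal/mol of a difference; agreement between the two settings is counted; the accuracy of the harmonic treatment is a separate matter.

The rule, applied to this pair, misses by 0.3 kcal/mol, within the 0.4 kcal/mol allowed; and the ethyl member keeps the lower reaction energy from electronic energy to the zero-point-corrected energy.

How often such an estimate holds was counted on some computed cases of the class; for further cases it may hold less often.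

On the same geometries the more reliable ωB97M-V/def2-TZVP gives electronic reaction energies of -70.0 kcal/mol for the ethyl member and -68.9 kcal/mol for the trifluoromethyl member. With zero-point energy, by the same corrections as above, they become -66.0 kcal/mol for the ethyl member and -65.2 kcal/mol for the trifluoromethyl member, so there the two reaction energies are too close to rank.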